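How far along its path does the saddle point of this step lie, and where does that place the step among others of its class?

At the reactant end of the path, before any bond has started to change, stand the diazo compound `CCC(=[N+]=[N-])C(=O)OC` and the alkyne `CC#CBr`; the step as drawn, with labels on the reacting atoms, is `CC[C:1](C(=O)OC)=[N+:6]=[N-:5].C[C:9]#[C:8]Br>>CC[C@@:1]1(C(=O)OC)[N:6]=[N:5][C:9](C)=[C:8]1Br`. As drawn, from left to right, this step is a 1,3-dipolar cycloaddition of a diazo compound to an alkyne.

Take the diazo compound. C1 is a carbon with three neighbours and no hydrogen: it carries an ethyl group, a methyl ester group through the carbonyl carbon of the ester, and N6, to which it is drawn with a double bond. N6 bears a formal positive charge. It is joined to the terminal nitrogen N5, which bears a formal negative charge and holds no further group.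

Now the alkyne. C8 and C9 are joined by the triple bond. C8 carries a bromine atom and C9 a methyl group, and neither of the two holds a hydrogen.

Two bonds form. C1-C8 forms between the carbon that bears the ester group and the carbon that bears the bromine atom. N5-C9 forms between the terminal nitrogen and the carbon that bears the methyl group. C1-N6 drops to a single bond, and C8-C9 drops to a double bond. N6-N5 is drawn as a double bond on both sides of the reaction. All atoms of the two molecules end up in the one product, `CC[C@@]1(C(=O)OC)N=NC(C)=C1Br`.

That product holds a five-membered ring made of C1, N6, N5, C9 and C8. In it C1 has four single bonds, to the ethyl group, the ester group, N6 and C8. The bromine atom stays on C8 and the methyl group on C9, and these two ring carbons now share the double bond.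

At the transition state the reacting atoms form a ring of five atoms.

How far a bond has come means the share that it has made of its change in Wiberg bond order between the path's two ends; energies are electronic, at B3LYP-D3(BJ)/def2-SVP, in the gas phase, counted from the complex of the two partners. The barrier comes to 20.7 kcal/mol, the reaction energy to -43.4 kcal/mol. The saddle point in numbers: C1-C8 2.29 Å (bond order 0.27) and N5-C9 2.28 Å (bond order 0.26). At the saddle point the two forming bonds have come 26% of their way on the mean; its class, 233 steps computed alike, has a median of 27%, with eight of ten from 23% to 30%: this step lies inside that span. Of these steps the half with a reaction energy of -44.0 kcal/mol or under has its saddle points at a median of 25%, the other half at 28%: in this class the bonds have come less far at the saddle points of the more downhill steps; this step is of the less downhill half. Three classes, computed alike and ordered by their median reaction energies, each with that median and, behind it, the median of how far the bonds have come at its saddle points: this step's class, 233 steps: -44.0 kcal/mol, 27%; a 6 pi electrocyclic ring closure, 174 steps: -22.7 kcal/mol, 40%; a retro-hetero-Diels-Alder loss of carbon dioxide from a 3,6-dihydro-2-pyranone to a diene, 409 steps: -0.4 kcal/mol, 53%.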